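Read straight off the drawing, a para-chlorophenyl group sits on one reacting carbon and a thiophene ring on another: `Clc1ccc([C:8]#[N+:1][S-:6])cc1.c1csc([C:3]#[CH:4])c1>>Clc1ccc(-[c:8]2[n:1][s:6][cH:4][c:3]2-c2cccs2)cc1`. The step drawn here, read from left to right, is a 1,3-dipolar cycloaddition of a nitrile sulfide to an alkyne.

The nitrile sulfide `[S-:6][N+:1]#[C:8]c1ccc(Cl)cc1` is a three-atom chain of C8, N1 and S6, with a triple bond C8-N1, a formal plus charge on N1 and a formal minus charge on S6. Its carbon, C8, carries the para-chlorophenyl group, with the chlorine on the benzene carbon opposite the point of attachment. The alkyne `[CH:4]#[C:3]c1cccs1` is a terminal one: C3 carries the thiophene ring, joined through the ring carbon next to the ring sulfur, and C4 carries one hydrogen. The product `Clc1ccc(-[c:8]2[n:1][s:6][cH:4][c:3]2-c2cccs2)cc1` is a single neutral molecule built on a five-membered isothiazole ring, made up of C8, N1, S6, C4 and C3. Two bonds form: C8-C3 joins the carbon of the nitrile sulfide to the thiophene-bearing alkyne carbon, and S6-C4 joins the sulfur to the alkyne carbon that holds the hydrogen. No bond is drawn as breaking. C8-N1 is a triple bond on the left and a ring bond on the right, and C3-C4 likewise. The formal charges on N1 and S6 are gone from the product side. The chlorophenyl group and the thiophene ring end up on neighbouring ring carbons.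

The two reaction energies told here are taken between the separate, relaxed molecules of the two sides, as the product side's energy less the reactant side's; the class is one in which two molecules become one; the geometries, the harmonic frequencies and the energies all come from one level, B3LYP-D3(BJ)/def2-SVP in the gas phase. The electronic reaction energy of this step, -77.9 kcal/mol, becomes -74.0 kcal/mol with zero-point energy: the correction amounts to +3.9 kcal/mol. The correction is a change in zero-point energy, the energy that every vibration keeps even at absolute zero: one molecule made from two has more vibrations than the two had together. Across all classes, over 22,029 computed steps in which two molecules become one (none larger than 28 non-hydrogen atoms), the correction has a median of +4.5 kcal/mol, and four in five lie between +3.4 kcal/mol and +5.6 kcal/mol; for a step whose class is not counted, that gives: electronic reaction energy plus 4.5 kcal/mol, margin 1.1 kcal/mol. That count is mostly of cycloadditions, though, and a whole class of any kind can lie outside its margin. Counting this class alone, 396 steps give a median correction of +4.1 kcal/mol, four in five between +3.6 kcal/mol and +4.8 kcal/mol; the step told here stands inside that range. The class's rule gives a further step's reaction energy with zero-point energy as its electronic reaction energy plus 4.1 kcal/mol, give or take 0.7 kcal/mol, that range's farthest reach from its median; it is the correction's spread that the margin measures: how accurate the reaction energy is at this level is another matter. For this step the coarser estimate is -73.4 kcal/mol, the computed value -74.0 kcal/mol: 0.6 kcal/mol away, inside the coarser rule's margin of 1.1 kcal/mol. The class's rule, worked likewise: -77.9 kcal/mol plus 4.1 kcal/mol gives -73.8 kcal/mol, 0.2 kcal/mol from the computed -74.0 kcal/mol, inside the class's margin of 0.7 kcal/mol; the nearer estimate is the class's. This step's electronic reaction energy is better taken from ωB97M-V/def2-TZVP, which on the same geometries gives -86.1 kcal/mol.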